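A: The forecaster thought at once of a shift of a carbon group from one end of a three-carbon unit to the other. The reactant is `C/[C:6](=[CH:4]/N)[C:2](=O)[CH2:7]O` and the product is `CC(=C=O)[C@@H](N)CO`.

B: Let me read the bonds off the drawings. C7-C2 breaks. C7-C4 forms. C2-C6 rises to a double bond, and C6-C4 drops to a single bond. The four labelled carbons make a ring of four atoms at the saddle point.

A: Yes. The forecaster pictured C7 bridging C2 and C4 while held by neither. It reasoned that a primary alkyl carbon would have no lone pair and no pi system to hold such a bridge. It thought that the two ends would lie too wide apart for good overlap with both.

B: Did it weigh the substituents?

A: It did. The forecaster mistakenly argued that the amino group would push electron density onto C4, when in fact it enriches C6, and inferred from this that a migrating group bringing its bonding pair should be unwelcome at C4. It also held that the carbonyl oxygen would resist being forced into a cumulated ketene.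

B: And the two sides in energy?

A: The forecaster reasoned that the product would give up the conjugation of the reactant, so the step should be uphill. It concluded that the barrier should be high and that the transition state should be late. It expected C7-C2 to be stretched and C7-C4 to be only somewhat longer than that.

B: Now the geometry at the saddle point. Where does C7 stand?

A: The calculation gives lengths of 2.26 Å for C7-C4 and 2.08 Å for C7-C2 at the transition state.

B: Before any bond order, what do the words mean here?

A: For what comes next, bond orders are Wiberg bond orders in the IAO basis and charges are IAO charges, at B3LYP-D3(BJ)/def2-SVP on the data set's geometries. The calculation then gives a bond order of 0.31 for C7-C4 at the transition state and a bond order of 0.41 for C7-C2. On how far each has come: C7-C4 has made 32% of its change in bond order, and C7-C2 has made 58% of its change in bond order.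

B: And the two bonds of the carbon frame?

A: There the calculation gives a bond order of 1.54 for C2-C6 and a bond order of 1.06 for C6-C4. For the pair at C7, on average the two forming and breaking bonds stand at 45% of their change in bond order.

B: Then the energies. Which convention holds?

A: One convention holds for them: unless something else is named, an energy here is an electronic energy at B3LYP-D3/TZVP in the gas phase, and a barrier is counted from the reactant as the data set optimised it on its own. The energies are the RGD1 data set's own, at B3LYP-D3/TZVP; the set assigned the saddle point to this reaction with a trained classifier and reports no path followed from it at a DFT level; bond orders and charges are ours, at B3LYP-D3(BJ)/def2-SVP on the data set's geometries.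

B: How high is the climb?

A: The calculation gives a 76.0 kcal/mol barrier in electronic energy at B3LYP-D3/TZVP in the gas phase (above the reactant as the data set optimised it on its own).

B: And between the two sides?

A: It gives a reaction energy of 23.2 kcal/mol in electronic energy at B3LYP-D3/TZVP in the gas phase (between the molecules of the two sides, each as the data set optimised it on its own). For the way back it gives a 52.7 kcal/mol reverse barrier in electronic energy at B3LYP-D3/TZVP in the gas phase (above the product as the data set optimised it on its own).

B: Go through the guesses one at a time. The barrier?

A: On the height: the blind forecast of 58.0 kcal/mol for the barrier in electronic energy at B3LYP-D3/TZVP in the gas phase (above the reactant as the data set optimised it on its own) came out 18.0 kcal/mol too low.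

B: The forming bond?

A: On that distance: the blind forecast of 2.15 Å for C7-C4 at the transition state came out 0.11 Å too short, which counts as a hit.

B: The breaking bond?

A: On that one: the forecast of 2.10 Å for C7-C2 came out 0.02 Å too long, which counts as a hit.

B: And the position of the saddle point?

A: On the position: the blind forecast that the transition state would be late does not hold: the saddle point is central.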